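`[H]/N=[C:2](/C)[O:1]C(C)(C)C.C[CH3:7]`

Note to self: the ring of reacting atoms at the saddle point has four atoms, C2, O1, H7 and C7, and the step that holds it is `[H]/N=[C:2](/C)[O:1]C(C)(C)C.C[CH3:7]>>[H]/N=[C:2](/C)[CH2:7]C.CC(C)(C)[OH:1]`. In this step, as in every member of its class, a carbon-carbon bond forms, a hydrogen-oxygen bond forms, a carbon-hydrogen bond breaks and a carbon-oxygen bond breaks; the members are steps that start from two molecules, all from a public data set and recomputed here. Of a structure only the changing bonds, and which of them have an atom in common, decide on membership; 10 non-hydrogen atoms is the largest member's size.

Now the drawing. One reactant is `[H]/N=[C:2](/C)[O:1]C(C)(C)C`, tert-butyl acetimidate. C2 carries three neighbours: a methyl group, a nitrogen joined by a double bond, and O1. That nitrogen carries one hydrogen. O1 links C2 to the central carbon of the tert-butyl group, which bears three methyl groups. The other reactant is `C[CH3:7]`, ethane. C7 is one of its two carbons and carries a methyl group, H7 and two further hydrogens. Ethane has six hydrogens, and the one that moves is called H7. Neither molecule has a formal charge or a ring as drawn.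

The reacting atoms come as two bonded pairs: C2 with O1 in one molecule, C7 with H7 in the other. At C2, O1-C2 breaks and C7-C2 forms, with the ethane carbon taking the place of the oxygen. At H7, H7-C7 breaks and O1-H7 forms, with the hydrogen passing from carbon to oxygen. Both breaking bonds are single bonds as drawn, and so are both new bonds. New in `[H]/N=[C:2](/C)[CH2:7]C` is C7-C2: C2 now bears the ethyl group, and C7 bears C2 in the place of H7. New in `CC(C)(C)[OH:1]`, tert-butyl alcohol, is O1-H7: O1 now bears the former H7 beside the tert-butyl group.

The two barriers told here count from the separated molecules; in this class two molecules meet at the saddle point; all at B3LYP-D3(BJ)/def2-SVP, geometries and harmonic frequencies too, as ideal gases at 298.15 K and 1 atm each. To reach a free energy of activation the electronic barrier is corrected for zero-point energy, for thermal enthalpy and, through minus the temperature times its change, for entropy. For this step the calculation gives 78.4 kcal/mol in electronic energy and 85.1 kcal/mol in free energy: its correction is +6.7 kcal/mol. By itself the entropy term is +10.7 kcal/mol: two molecules that moved freely are one unit at the saddle point, and that motion is now vibration. 71 steps of the class are counted: their median correction is +8.2 kcal/mol, and four of five run from +6.4 kcal/mol to +9.4 kcal/mol; this step's correction lies inside that range. For a further step of the class: its electronic barrier plus 8.2 kcal/mol, margin 1.8 kcal/mol: enough in at least four of five counted steps. On this step the rule predicts 86.6 kcal/mol, the calculation finds 85.1 kcal/mol, 1.5 kcal/mol away, inside the margin.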